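Notes for later on one azide and one alkyne, starting from the drawing. The step as drawn is `CC(C)[N:9]=[N+:2]=[N-:7].c1cc([C:6]#[CH:3])co1>>CC(C)[n:9]1[n:2][n:7][cH:3][c:6]1-c1ccoc1`.

On the azide, N9 carries the isopropyl group, attached through that group's central carbon with its two methyl groups. N2 stands in the middle of the three-nitrogen chain with a formal plus charge, and N7 stands at the free end with a formal minus charge. On the alkyne, C6 carries the furan ring, joined at a ring carbon with one further ring carbon between it and the ring oxygen. C3 is the terminal carbon and carries only its hydrogen. C6 and C3 are joined by the triple bond.

The drawing pairs the atoms like this: N9, with the isopropyl group on it, meets C6, with the furan ring on it, and N7, with no group on it, meets C3. Two bonds form, N9-C6 and N7-C3. The product as drawn holds a five-membered ring with three nitrogens and two carbons in it, and the isopropyl group and the furan ring end up on neighbouring ring atoms. The hydrogen stays on C3. C6-C3, the triple bond as drawn, becomes part of the new ring.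

The step drawn here, read from left to right, is a 1,3-dipolar cycloaddition of an azide to an alkyne.

The drawing gives neither the place of the saddle point nor its height, and those have to come from the calculation.

Now the path. Unless the sentence names something else, read every energy as electronic energy at B3LYP-D3(BJ)/def2-SVP in the gas phase and every barrier as measured from the complex of the two partners. The charges are IAO charges and the bond orders are of Wiberg's kind, in the IAO basis. The atoms to look at are N9 and C6, then N7 and C3: once 25% of the stretch of the path in which the bonds change lies behind, the electronic energy at B3LYP-D3(BJ)/def2-SVP in the gas phase has come to 19.5 kcal/mol above the complex of the two partners; N9-C6 measures 2.26 Å (bond order 0.22), N7-C3 measures 2.18 Å (0.28).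

Where does the transition state lie on this stretch? The transition state lies at 29% of the stretch of the path in which the bonds change. How far have the two forming bonds come there? Early or late is judged here by the bond orders: on average the two forming bonds have come 22% of their way at the transition state (early under 40%, late over 60%), which makes it early; the place on the way, in per cent of the stretch, is a second measure. How high is that saddle point? The calculation gives a barrier of 19.6 kcal/mol at B3LYP-D3(BJ)/def2-SVP in the gas phase, in electronic energy, above the complex of the two partners. Beside it stands a barrier of 23.4 kcal/mol at ωB97M-V/def2-TZVP//B3LYP-D3(BJ)/def2-SVP in the gas phase, in electronic energy, above the complex of the two partners. The path has a single stage.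

Beyond the barrier the bonds to look at are again N9-C6 and N7-C3: once 96% of the stretch of the path in which the bonds change lies behind, the electronic energy at B3LYP-D3(BJ)/def2-SVP in the gas phase has come to 50.1 kcal/mol below the complex of the two partners; N9-C6 measures 1.49 Å (bond order 1.13), N7-C3 measures 1.39 Å (1.29).

From the point at 96% of that stretch the energy has 17.2 kcal/mol yet to fall to the minimum at the product end of the path. The step comes out with a -67.3 kcal/mol reaction energy at B3LYP-D3(BJ)/def2-SVP in the gas phase, in electronic energy, between the minima at the two ends of the path.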